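As drawn in `COC(=O)c1ccc([C:9]#[CH:7])cc1.C[S:2][OH:1]>>COC(=O)c1ccc([C:9](=[CH2:7])[S@@:2](C)=[O:1])cc1`, the alkyne carbon C9 bears a benzene ring, and C7, at the open end of the triple bond, bears one hydrogen. On that ring, the methyl ester group stands para to the alkyne, with its carbonyl carbon bonded directly to the ring, and the two ring positions flanking the alkyne carry hydrogen. The alkyne partner is a terminal alkyne, a methyl benzoate with an ethynyl group para to the ester. Its partner is methanesulfenic acid, in which the sulfur S2 bears a methyl group and O1, and O1 bears H1; the acid's reacting atoms make up the three-atom chain of S2, O1 and H1. In the step drawn, H1 passes from O1 to C7: the O1-H1 bond breaks and the C7-H1 bond forms. In the same step, the C9-S2 bond forms at the carbon that carries the ring. What is new in the product is the vinyl sulfoxide unit: C7 and C9 are joined by a double bond, C7 is a methylene end holding the former H1 and its original hydrogen, C9 carries the sulfur, and S2 carries O1 as a doubly bound oxygen, with one configuration drawn at sulfur.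

37 reactions that we have computed ourselves make up a card (the numbers of one class's reactions, counted together) of this reaction's class: each is, as drawn, a syn addition of a sulfenic acid to an alkyne over five centres, giving the vinyl sulfoxide; without exception they pair ethyne with a sulfenic acid, or a terminal alkyne with methanesulfenic acid or another sulfenic acid; each holds 10 to 16 non-hydrogen atoms in all. The card's reactions differ from one another in the group on the triple bond and the group on the sulfur of a sulfenic acid. Measured from the separated molecules, every barrier here is an electronic energy at ωB97M-V/def2-TZVP//B3LYP-D3(BJ)/def2-SVP in the gas phase. The card's barriers: median 13.1 kcal/mol; eight in ten from 11.6 kcal/mol to 16.1 kcal/mol. As an estimate for a member left out, the median of the others has a mean absolute error of 1.6 kcal/mol; for 73% of the members it lies within two kcal/mol. Estimated from the other members alone, this reaction's barrier is 13.1 kcal/mol. Computed, this reaction's barrier comes to 12.4 kcal/mol. This reaction's barrier falls inside the span of eight of ten of the card's barriers. Estimate and calculation lie 0.7 kcal/mol apart, the estimate too high; on the mean the card errs by 1.6 kcal/mol, so this miss is the smaller. At the saddle point, for C7-H1 the card's middle eight tenths run from 1.38 Å to 1.49 Å, the card's estimate is 1.44 Å, the calculated length 1.45 Å; for C9-S2 the card's middle eight tenths run from 2.36 Å to 2.46 Å, the card's estimate is 2.39 Å, the calculated length 2.40 Å; for O1-H1 the card's middle eight tenths run from 1.13 Å to 1.21 Å, the card's estimate is 1.17 Å, the calculated length 1.16 Å.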